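On seeing the structures, the forecaster thought of a three-atom unit adding across a carbon-carbon double bond to close a ring. What is drawn is this: partner A is `CC(C)(C)[N:1]=[N+:2]=[N-:8]`, which bears N1, N2 and N8, and partner B is `[CH2:5]=[CH:3]C(N)=O`, which bears C3 and C5. In the product `CC(C)(C)[N:1]1[N:2]=[N:8][CH2:5][C@@H:3]1C(N)=O` two new bonds appear, N1-C3 and N8-C5, and the drawn ring has five members. N1 carries the tert-butyl group, and C3 carries the amide group, while C5 is the methylene end of the alkene.

The forecaster reasoned that the amide group would make the alkene a good taker of electrons. It reasoned that the main orbital contact should run from the filled orbital of the azide to the empty orbital of the alkene. The forecaster mistakenly pictured the filled orbital as weighted toward the terminal nitrogen (in an azide the larger weight is on the substituted nitrogen, here N1), and it thought that the empty one would be weighted toward the unsubstituted carbon. From this the forecaster concluded that the N8-C5 contact should be the tighter of the two at the saddle point, and that N1-C3 would stay longer. The forecaster argued that the tert-butyl group beside the amide-bearing carbon would further hold N1-C3 open, and that it should push the barrier up somewhat. The forecaster assumed that the conjugated amide would offset part of that rise. It expected both forming bonds to be still long at the saddle point, and it judged that the geometry would lie close to the separated reactants. An early transition state was therefore expected.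

The geometry is the place to begin. The reacting atoms form a ring of five atoms at the saddle point, with the amide carbonyl group s-trans to the reacting C3-C5 double bond, and the path runs in one stage. The optimised structure has N1-C3 at 2.16 Å at the transition state. On this distance, the forecast of 2.35 Å for N1-C3 came out 0.19 Å too long. The other contact appears as N8-C5 at 2.07 Å. The forecast of 2.12 Å for N8-C5 came out 0.05 Å too long, which counts as a hit. For reference, the finished ring shows N1-C3 at 1.47 Å at the product end of the path and N8-C5 at 1.48 Å.

How far the bonding has come is a separate question from the distances. Throughout, bond orders are Wiberg bond orders in the IAO basis, at B3LYP-D3(BJ)/def2-SVP. In the calculation, N1-C3 stands at 34% of its change in bond order at the transition state, and N8-C5 stands at 41% of its change in bond order. Within the azide and the alkene, the analysis finds N1-N2 with a bond order of 1.46, N2-N8 with a bond order of 2.05 and C3-C5 with a bond order of 1.50. As an overall figure, the two forming bonds have made 37% of their change in bond order on average. Regarding the position of the saddle point along the path, the blind forecast that the transition state would be early holds: the saddle point is early.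

The energies come next, and a convention is needed: energies are given in electronic energy with zero-point energy at ωB97M-V/def2-TZVP//B3LYP-D3(BJ)/def2-SVP in the gas phase, unless something else is named, and a barrier is counted from the separated molecules. The orbital energies yield a gap of 5.7 eV from the HOMO of partner A to the LUMO of partner B at B3LYP-D3(BJ)/def2-SVP, set beside a gap of 6.3 eV from the HOMO of partner B to the LUMO of partner A at B3LYP-D3(BJ)/def2-SVP. Reaching the saddle-point geometry takes 22.5 kcal/mol of electronic energy to distort partner A into its transition-state shape at B3LYP-D3(BJ)/def2-SVP in the gas phase. The alkene side requires 8.2 kcal/mol of electronic energy to distort partner B into its transition-state shape at B3LYP-D3(BJ)/def2-SVP in the gas phase. Against these costs stands an electronic interaction energy of -19.2 kcal/mol between the two distorted partners at the transition state at B3LYP-D3(BJ)/def2-SVP in the gas phase. For the ring closure as a whole the computed result is a reaction energy in electronic energy with zero-point energy between the separate, relaxed molecules of the two sides at ωB97M-V/def2-TZVP//B3LYP-D3(BJ)/def2-SVP in the gas phase that comes to -26.5 kcal/mol. On the geometry level alone the calculation gives a barrier in electronic energy above the separated molecules at B3LYP-D3(BJ)/def2-SVP in the gas phase that comes to 11.6 kcal/mol. The refined treatment arrives at a barrier in electronic energy with zero-point energy above the separated molecules at ωB97M-V/def2-TZVP//B3LYP-D3(BJ)/def2-SVP in the gas phase that comes to 19.0 kcal/mol. Against that value, the blind forecast of 22.5 kcal/mol for the barrier in electronic energy with zero-point energy above the separated molecules at ωB97M-V/def2-TZVP//B3LYP-D3(BJ)/def2-SVP in the gas phase came out 3.5 kcal/mol too high.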